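The forecaster could see the structures, the bonds that change, the level of theory, the medium and what was asked. It saw no number of the calculation.

The step as drawn is `[CH2:7]=[S+:5][O-:2].C[C:1](C)=[CH:9]C(F)F>>C[C:1]1(C)[CH2:7][S:5][O:2][C@@H:9]1C(F)F`.

As drawn, from left to right, this step is a 1,3-dipolar cycloaddition of a sulfine (a thiocarbonyl oxide) to an alkene.

Partner A is `[CH2:7]=[S+:5][O-:2]`, which bears O2, S5 and C7, and partner B is `C[C:1](C)=[CH:9]C(F)F`, which bears C1 and C9. In partner A, C7 is a methylene end joined to S5, and S5 bears O2. In partner B, C1 bears two methyl groups, C9 bears the difluoromethyl group, and a double bond joins C1 to C9. Two bonds form, C7-C1 and O2-C9, and a ring of five atoms closes through C1, C7, S5, O2 and C9. C1-C9 drops to a single bond, and so does C7-S5.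

What should the two new bonds look like at the transition state? The forecaster reasoned that C1 would become a quaternary carbon. It expected the two methyl groups to make the approach of C7 difficult, so C7-C1 should remain long. The forecaster thought the difluoromethyl group would make C9 the more electrophilic end of the alkene, which is probably mistaken: that group and the two methyl groups should make C1 the more electrophilic end. It argued that O2 should be the nucleophilic end of the dipole, and it expected O2-C9 to be the more advanced bond.

Where should the transition state stand along the path? The forecaster judged that both bonds would still be far from their final lengths. It pictured a central transition state.

How high should the barrier be? The forecaster thought the sulfine would be small and reactive. It reasoned that the trisubstituted alkene and the two methyl groups at C1 would work against the new carbon-carbon bond. It expected the lost translational and rotational freedom of two molecules coming together to add a further cost in free energy. The forecaster concluded with one figure for the free-energy barrier above the separated molecules.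

Now to the calculation. How long are the forming bonds in the optimised saddle point? The optimised structure has C7-C1 measuring 2.17 Å at the transition state. The forecast of 2.35 Å for C7-C1 is 0.18 Å longer than the calculated value. The other new bond appears with O2-C9 measuring 2.22 Å. The forecast of 2.05 Å for O2-C9 is 0.17 Å shorter than the calculated value. The closed ring has C7-C1 measuring 1.55 Å at the product end of the path and O2-C9 measuring 1.41 Å.

How far have the bonds come at the saddle point? By bond order is meant the Wiberg bond order in the IAO basis, by charge the IAO charge, at B3LYP-D3(BJ)/def2-SVP. The two forming bonds carry a bond order of 0.39 for C7-C1 at the transition state and a bond order of 0.30 for O2-C9. C7-C1 has covered 40% of the way to its product bond order, and O2-C9 has covered 31% of the way to its product bond order. The blind forecast that O2-C9 would be the more advanced bond does not hold: C7-C1 is ahead. Among the bonds already in place, the calculation has a bond order of 1.34 for C7-S5, a bond order of 1.46 for C1-C9 and a bond order of 1.15 for S5-O2. Along the path the bonds change in one stage. The two forming bonds have made 36% of their change in bond order on average at the transition state, and the saddle point comes with a synchronicity of 0.87 at the transition state. The blind forecast that the transition state would be central does not hold: the transition state is early.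

What remains are the energies, and with them the convention behind every figure from here on. What follows is free energy (harmonic, 1 atm) at ωB97M-V/def2-TZVP on geometries from B3LYP-D3(BJ)/def2-SVP in the gas phase wherever nothing else is named, with each barrier counted from the separated molecules.

What passes between the two molecules on the way up? For the frontier orbitals, the gap from the HOMO of partner A to the LUMO of partner B at B3LYP-D3(BJ)/def2-SVP, 6.9 eV, is larger than the gap from the HOMO of partner B to the LUMO of partner A at B3LYP-D3(BJ)/def2-SVP, 4.9 eV. Partner A has taken up 0.10 e of charge at the transition state, and partner B has given up 0.10 e of charge at the transition state.

What does it cost to bend each molecule into its shape at the saddle point? The electronic distortion energy of partner A at B3LYP-D3(BJ)/def2-SVP in the gas phase, 14.1 kcal/mol, is larger than that of partner B, 11.1 kcal/mol. Against this stands an electronic interaction energy of -16.0 kcal/mol between the two distorted partners at the transition state at B3LYP-D3(BJ)/def2-SVP in the gas phase. The 14.1 kcal/mol of electronic energy to distort partner A, the 11.1 kcal/mol of electronic energy to distort partner B and the electronic interaction energy of -16.0 kcal/mol between them add up to the barrier of 9.2 kcal/mol in electronic energy above the separated molecules at B3LYP-D3(BJ)/def2-SVP in the gas phase.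

What does the whole step deliver between its two ends? The calculation assigns it a reaction energy of -16.2 kcal/mol in free energy (harmonic, 1 atm) between the separate, relaxed molecules of the two sides at ωB97M-V/def2-TZVP//B3LYP-D3(BJ)/def2-SVP in the gas phase.

And how high is the climb in free energy? The step has to pass a 37.0 kcal/mol barrier in free energy (harmonic, 1 atm) above the separated molecules at ωB97M-V/def2-TZVP//B3LYP-D3(BJ)/def2-SVP in the gas phase. The blind forecast of 30.0 kcal/mol for the barrier in free energy (harmonic, 1 atm) above the separated molecules at ωB97M-V/def2-TZVP//B3LYP-D3(BJ)/def2-SVP in the gas phase lies 7.0 kcal/mol under the calculated value.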